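Student: What can I read off this sulfur ring, and what number goes with its opening?

Tutor: Begin with the groups at the reacting atoms in `COC[C@H:8]1[CH:5]=[CH:9][CH2:2][O:4][S@:7]1=O>>COC/[CH:8]=[CH:5]/[CH:9]=[CH2:2].O=[S:7]=[O:4]`: C8 carries a methoxymethyl group and one hydrogen, and C2 is a methylene carbon bonded to O4. As drawn, from left to right, this step is a retro-hetero-Diels-Alder loss of sulfur dioxide from a sultine to a diene. The left side is one molecule, a six-membered ring running C8, C5, C9, C2, O4, S7 and back to C8. S7 is bonded to C8 and to O4 and carries a further oxygen by a double bond, while C5 and C9 are joined by the one carbon-carbon double bond of the ring. Both C8 and S7 are drawn with a defined configuration. The right side holds two molecules: an open-chain diene with the methoxymethyl group at C8, and sulfur dioxide, built from S7, O4 and that further oxygen. Two bonds break: C8-S7 and C2-O4. On the product side, C8-C5 rises to a double bond, C9-C2 rises to a double bond, and O4-S7 rises to a double bond. C5-C9 drops to a single bond. The C8-C5 double bond is drawn trans, with the methoxymethyl group across from C9.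

The comparison is of electronic energies in the gas phase; by reaction energy is meant the difference between the separate, relaxed molecules of the two sides; both levels are run on one set of geometries, from B3LYP-D3(BJ)/def2-SVP. From B3LYP-D3(BJ)/def2-SVP to ωB97M-V/def2-TZVP this step's reaction energy goes from 16.1 kcal/mol to 9.8 kcal/mol; the shift is -6.3 kcal/mol. In this class, with 326 steps counted, the shift has a median of -5.8 kcal/mol, eight of ten from -6.9 kcal/mol to -4.1 kcal/mol; this step is among those counted and lies inside that span. For a further step in this class, the estimate of the reaction energy at ωB97M-V/def2-TZVP is the value at B3LYP-D3(BJ)/def2-SVP less 5.8 kcal/mol, allowing 1.7 kcal/mol, that span's farthest reach from its median; that margin is on the change of level alone. On this step: 16.1 kcal/mol less 5.8 kcal/mol gives 10.3 kcal/mol; the value computed at ωB97M-V/def2-TZVP is 9.8 kcal/mol, 0.5 kcal/mol away, inside the margin.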